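In `C[B:6](Cc1ccccc1)[CH2:4][C:8]#[N:1]>>C[B:6](Cc1ccccc1)[N:1]=[C:8]=[CH2:4]`, the bond B6-N1 has to form and the bond B6-C4 has to break. As drawn, from left to right, this step is a 1,3 shift of boron from carbon to nitrogen in alpha-boryl nitriles. Read from the drawing, B6 carries a methyl group and a benzyl group on both sides of the arrow. The third substituent of boron is what changes: in the reactant it is the methylene carbon C4, joined to the cyano carbon C8, and in the product it is the nitrogen N1 at the other end of the chain. C4-C8 rises to a double bond. C8-N1 is drawn as a triple bond in the reactant and as a double bond in the product. The product carries two adjacent double bonds, C4-C8 and C8-N1, with boron on N1.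

The saddle point between these structures and the minima on both sides were optimised at B3LYP-D3(BJ)/def2-SVP, and every other level in this discussion is a single point on those geometries. Two matters stay open at this stage. What height does the barrier of this step have, and how much does that height depend on the level at which the energy is taken? Does the reaction energy keep its sign at each level? In what follows, the level is B3LYP-D3(BJ)/def2-SVP in the gas phase, the energies are given in electronic energy and a barrier is counted from the reactant at its lowest located minimum, unless something else is named.

The levels that share the geometry's functional come first, one basis set after the other. Set against B3LYP-D3(BJ)/def2-SVP, B3LYP-D3(BJ)/6-31G(d)//B3LYP-D3(BJ)/def2-SVP moves the barrier, counted from the reactant at its lowest located minimum, by 0.1 kcal/mol: the two values count as about the same; both barriers are in electronic energy in the gas phase. Set against B3LYP-D3(BJ)/def2-SVP, B3LYP-D3(BJ)/def2-TZVP//B3LYP-D3(BJ)/def2-SVP raises the barrier, counted from the reactant at its lowest located minimum, by 2.0 kcal/mol; both barriers are in electronic energy in the gas phase. A different functional enters next, with one basis set. Set against B3LYP-D3(BJ)/def2-SVP, M06-2X/def2-TZVP//B3LYP-D3(BJ)/def2-SVP lowers the barrier, counted from the reactant at its lowest located minimum, by 1.1 kcal/mol; both barriers are in electronic energy in the gas phase. The last functional appears with two basis sets. Set against B3LYP-D3(BJ)/def2-SVP, PBE0-D3(BJ)/def2-SVP//B3LYP-D3(BJ)/def2-SVP lowers the barrier, counted from the reactant at its lowest located minimum, by 2.8 kcal/mol; both barriers are in electronic energy in the gas phase. Set against B3LYP-D3(BJ)/def2-SVP, PBE0-D3(BJ)/def2-TZVP//B3LYP-D3(BJ)/def2-SVP lowers the barrier, counted from the reactant at its lowest located minimum, by 1.6 kcal/mol; both barriers are in electronic energy in the gas phase.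

For the heights themselves, in the order just taken and with the geometry's own level at the head, level after level on the same structures (the saddle point and the minima on both sides, from B3LYP-D3(BJ)/def2-SVP), the barrier in electronic energy above the reactant at its lowest located minimum in the gas phase reads 26.8 kcal/mol at B3LYP-D3(BJ)/def2-SVP, 26.7 kcal/mol at B3LYP-D3(BJ)/6-31G(d), 28.8 kcal/mol at B3LYP-D3(BJ)/def2-TZVP, 25.7 kcal/mol at M06-2X/def2-TZVP, 24.0 kcal/mol at PBE0-D3(BJ)/def2-SVP and 25.2 kcal/mol at PBE0-D3(BJ)/def2-TZVP.

The second matter concerns the two ends of the path, the reactant with its boron-carbon bond and the product with its boron-nitrogen bond. At the geometry's own level, the step has a reaction energy that comes to -5.9 kcal/mol between the reactant and the product, each at its lowest located minimum, in electronic energy at B3LYP-D3(BJ)/def2-SVP in the gas phase. Keeping the order of levels, the next single point brings a reaction energy that comes to -2.6 kcal/mol between the reactant and the product, each at its lowest located minimum, in electronic energy at B3LYP-D3(BJ)/6-31G(d)//B3LYP-D3(BJ)/def2-SVP in the gas phase. Beside it stands a reaction energy that comes to -3.5 kcal/mol between the reactant and the product, each at its lowest located minimum, in electronic energy at B3LYP-D3(BJ)/def2-TZVP//B3LYP-D3(BJ)/def2-SVP in the gas phase. The second functional contributes a reaction energy that comes to -0.6 kcal/mol between the reactant and the product, each at its lowest located minimum, in electronic energy at M06-2X/def2-TZVP//B3LYP-D3(BJ)/def2-SVP in the gas phase. The last functional brings a reaction energy that comes to -4.9 kcal/mol between the reactant and the product, each at its lowest located minimum, in electronic energy at PBE0-D3(BJ)/def2-SVP//B3LYP-D3(BJ)/def2-SVP in the gas phase. Its other basis set gives a reaction energy that comes to -2.5 kcal/mol between the reactant and the product, each at its lowest located minimum, in electronic energy at PBE0-D3(BJ)/def2-TZVP//B3LYP-D3(BJ)/def2-SVP in the gas phase.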